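`[H]/N=[C:7]([OH:6])/[CH:8]=[C:5](\C)O`

C7 carries the hydroxyl oxygen O6 and a double bond to the imine nitrogen, which bears a hydrogen. C5 carries a methyl group, a second hydroxyl group and a double bond to C8. C8 holds one hydrogen and stands between the two carbons, joined to C7 by a single bond. The reaction as drawn is `[H]/N=[C:7]([OH:6])/[CH:8]=[C:5](\C)O>>C[C:5](O)([OH:6])[CH:8]=[C:7]=N`. C5-O6 forms and C7-O6 breaks, while C5-C8 drops to a single bond and C7-C8 rises to a double bond. No hydrogen moves. At the transition state the reacting atoms form a ring of four atoms.

What would the structures alone lead one to expect? The forecaster reasoned that O6 would have to bridge C7 and C5 in a four-membered arrangement with C8. It thought that the oxygen lone pairs would not easily reach the far carbon while O6 stayed bonded to the near one. The forecaster argued that the step would give up the conjugation of the reactant and would build a cumulated, high-energy unit. The nitrogen and the hydroxyl group on C5 might help, but the forecaster judged that their effects would only soften a strongly uphill rearrangement. It guessed a figure for the barrier from these costs. The forecaster expected the product to lie well above the reactant, so the transition state should resemble the product and come late. It reasoned that the breaking and forming bonds would be coupled through the same oxygen, and it expected them to change in concert. It also expected a smooth path through one transition state, with a single stage and no intermediate plateau.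

The path comes next. What follows is electronic energy at B3LYP-D3(BJ)/def2-SVP in the gas phase wherever nothing else is named, with each barrier counted from the minimum at the reactant end of the path. The charges are IAO charges and the bond orders are of Wiberg's kind, in the IAO basis.

Where does O6 stand between C5 and C7 near the start of the stretch? At 2% of the stretch of the path in which the bonds change the electronic energy at B3LYP-D3(BJ)/def2-SVP in the gas phase is 33.3 kcal/mol above the minimum at the reactant end of the path, with C5-O6 at 2.39 Å (bond order 0.03), C7-O6 at 1.42 Å (0.93).

How high is the climb? The calculation finds a barrier of 60.5 kcal/mol in electronic energy above the minimum at the reactant end of the path at B3LYP-D3(BJ)/def2-SVP in the gas phase. Beside it stands a barrier of 60.6 kcal/mol in electronic energy above the minimum at the reactant end of the path at ωB97M-V/def2-TZVP//B3LYP-D3(BJ)/def2-SVP in the gas phase. The blind forecast of 49.0 kcal/mol for the barrier in electronic energy above the minimum at the reactant end of the path at B3LYP-D3(BJ)/def2-SVP in the gas phase was 11.5 kcal/mol too low.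

Where does the transition state lie? The transition state comes at 49% of the stretch of the path in which the bonds change. The blind forecast that the transition state would be late does not hold: judged by how far the bond changes have come, the transition state is central.

Do C5-O6 and C7-O6 change together or one after the other? The forecast that the two bonds would change together along the path is left without a verdict here. C5-O6 reaches half of its change at 53% of the stretch of the path in which the bonds change, and C7-O6 reaches half of its change at 50% of that stretch.

How many stages does the path have? The blind forecast that the path would run in one stage holds: the path has a single stage.

Where does O6 stand toward the far side of the stretch? At 99% of the stretch of the path in which the bonds change the electronic energy at B3LYP-D3(BJ)/def2-SVP in the gas phase is 25.6 kcal/mol above the minimum at the reactant end of the path, with C5-O6 at 1.46 Å (bond order 0.89), C7-O6 at 2.29 Å (0.05). At 99% of that stretch the path is not yet at its end: the energy there lies 10.2 kcal/mol above the minimum at the product end of the path. The step carries a 15.4 kcal/mol reaction energy in electronic energy between the minima at the two ends of the path at B3LYP-D3(BJ)/def2-SVP in the gas phase.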